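`C/[C:3](CC#N)=[S+:4]\[O-:1].COC(=O)[CH:9]=[CH2:5]>>COC(=O)[C@H:9]1[O:1][S:4][C@:3](C)(CC#N)[CH2:5]1`

`C/[C:3](C1OCCO1)=[S+:4]\[O-:1].COC(=O)[CH:9]=[CH2:5]>>COC(=O)[C@H:9]1[O:1][S:4][C@:3](C)(C2OCCO2)[CH2:5]1`

Read from left to right, both reactions drawn here are of one class: each is a 1,3-dipolar cycloaddition of a sulfine (a thiocarbonyl oxide) to an alkene.

Both reactions use the same alkene, methyl acrylate, whose C5 is a terminal methylene end and whose C9 carries the methoxycarbonyl group. Both sulfines also share one reacting unit: carbon C3 is doubly bonded to sulfur S4, which bears a formal positive charge and is singly bonded to O1, which bears a formal negative charge. C3 also carries a methyl group in both. The bond changes are common to the cyanomethyl member and the 1,3-dioxolan-2-yl member. The new bond C3-C5 forms between the sulfine carbon and the methylene end of the alkene, and the new bond O1-C9 forms between the sulfine oxygen and the ester-bearing alkene carbon. C3-S4 drops to a single bond and C5-C9 drops to a single bond; no bond breaks outright, and the products carry no formal charges. The one group that is changed sits on C3, an atom that gains a bond. In the cyanomethyl member it is a methylene carrying a cyano group; in the 1,3-dioxolan-2-yl member it is a saturated five-membered ring with two oxygen atoms, attached through the ring carbon between them. Each product is a saturated five-membered ring running O1, S4, C3, C5, C9 and closing back to O1, with the methyl group and the changed group on C3 and the methoxycarbonyl group on C9.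

Two barriers that lie 1.0 kcal/mol or less apart count as too close to call; the zero of both barriers is the separated molecules; one set of geometries, from B3LYP-D3(BJ)/def2-SVP, serves both levels; every barrier below is an electronic energy in the gas phase. Each member's transition state is the exo one; the endo paths are not compared here. The cyanomethyl member comes to a barrier of 10.1 kcal/mol at B3LYP-D3(BJ)/def2-SVP, the 1,3-dioxolan-2-yl member to one of 8.5 kcal/mol, a gap of 1.6 kcal/mol with the 1,3-dioxolan-2-yl member as the lower. The cyanomethyl member's barrier stands at 21.3 kcal/mol and the 1,3-dioxolan-2-yl member's at 20.6 kcal/mol at ωB97M-V/def2-TZVP; at 0.7 kcal/mol apart the two are too close to call. The change from B3LYP-D3(BJ)/def2-SVP to ωB97M-V/def2-TZVP moves the cyanomethyl member's barrier by +11.2 kcal/mol and the 1,3-dioxolan-2-yl member's by +12.1 kcal/mol; the gap, the 1,3-dioxolan-2-yl member's barrier less the cyanomethyl member's, goes from -1.6 kcal/mol to -0.7 kcal/mol: a move of 0.9 kcal/mol. Over 436 counted pairs, made of 356 reactions of this class, 11.6 kcal/mol is the median size of a barrier's move and 0.7 kcal/mol that of a gap's; eight of ten gaps move by 1.1 kcal/mol or less; among the 297 pairs with a called gap at B3LYP-D3(BJ)/def2-SVP the order is the same at ωB97M-V/def2-TZVP for 249, the other way round for none and too close to call for 48; this pair is among those counted. Turning to a further pair of the class, the gap at B3LYP-D3(BJ)/def2-SVP stands for the gap at ωB97M-V/def2-TZVP, give or take 1.1 kcal/mol in eight cases of ten; a barrier by itself moves by 11.6 kcal/mol in the median, at least twice as far as a gap (0.7 kcal/mol); these numbers are on the change of level alone, not on how true either level is. This pair's own move of the gap, 0.9 kcal/mol, lies within the 1.1 kcal/mol that covers eight cases of ten; the order of the two is called at B3LYP-D3(BJ)/def2-SVP and too close to call at ωB97M-V/def2-TZVP.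

How often such an estimate holds was counted on some computed cases of the class; for further cases it may hold less often.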